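In this case the forecaster could see the structures, the bonds that change, the level, the medium and what was asked; it could see no number of the calculation. The step as drawn is `C[B-:7](C)([CH2:8][CH:6]=[CH2:3])[N+:4](C)=[CH2:9]>>C[B:7](C)[N:4](C)[CH2:9][CH2:3][CH:6]=[CH2:8]`.

As drawn, from left to right, this step is a transfer of the allyl group from boron to the imine carbon within the adduct of an allylborane with an imine, over a ring of six, giving an aminoborane.

On the left side, B7 bears two methyl groups, the nitrogen N4 and the allyl chain, which is attached through its methylene carbon C8. B7 therefore carries a formal negative charge, and N4 carries a formal positive one. N4 also bears a methyl group and is doubly bonded to the methylene carbon C9. Along the allyl chain, C8 is singly bonded to C6, and C6 is doubly bonded to the terminal carbon C3. On the right side, C3 is bonded to C9, and the chain ends in a double bond between C6 and C8. Boron there has three substituents and nitrogen three single bonds, and neither carries a formal charge. Read from the drawings, C3-C9 forms and C8-B7 breaks, while C6-C8 rises to a double bond. C3-C6 drops to a single bond, and so does N4-C9. B7 and N4 stay bonded to each other on both sides.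

The forecaster reasoned that a borate bearing an allyl group, next to the positively charged nitrogen and its carbon C9, would be a very polar and electrophilic pairing. It reasoned that C3 should therefore attack C9 eagerly. The forecaster argued that the driving force should be large, since the lone pair of nitrogen would feed the empty boron orbital in the neutral product. It reasoned that a strongly downhill step should pass through an early transition state. The new bond from C3 to C9 would still be long at that point, and the bond from C8 to B7 would have only begun to stretch. The forecaster assumed that boron could take up negative charge and let C8 leave smoothly, but it was mistaken about the charge: B7 is already a borate and gives up its formal negative charge as C8 leaves. It also thought that the shift of the alkene toward C6 and C8 would lower the cost. The forecaster inferred a figure for the barrier and one for each of these two distances, and it expected the transition state to be early.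

The calculation can now be taken bond by bond. The product structure carries a C3-C9 distance of 1.54 Å at the product end of the path. The path passes through a C3-C9 distance of 2.18 Å at the transition state. The forecast of 2.25 Å for C3-C9 came out 0.07 Å too long, which counts as a hit. The bond that breaks starts from a C8-B7 distance of 1.69 Å at the reactant end of the path. The path then passes through a C8-B7 distance of 1.86 Å at the transition state. The forecast of 1.78 Å for C8-B7 came out 0.08 Å too short, which counts as a hit.

Distances alone leave open how far the bonding has changed, and for that question a second measure is needed. Bond orders are Wiberg bond orders in the IAO basis and charges are IAO charges, at B3LYP-D3(BJ)/def2-SVP. The two bonds named in the drawing stand at a C3-C9 bond order of 0.38 at the transition state and a C8-B7 bond order of 0.60. The allyl chain shows a C6-C8 bond order of 1.30 and a C3-C6 bond order of 1.52. Around nitrogen the calculation has an N4-C9 bond order of 1.47 and a B7-N4 bond order of 0.91. C3-C9 has covered 35% of the way to its product bond order, and C8-B7 has covered 28% of the way to its product bond order. The two forming and breaking bonds have made 31% of their change in bond order on average. The path runs in one stage. The blind forecast that the transition state would be early holds: this is an early transition state.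

The energies remain. What follows is electronic energy at ωB97M-V/def2-TZVP on geometries from B3LYP-D3(BJ)/def2-SVP in the gas phase wherever nothing else is named, with each barrier counted from the reactant at its lowest located minimum. The step as a whole comes to a reaction energy in electronic energy between the separate, relaxed molecules of the two sides at ωB97M-V/def2-TZVP//B3LYP-D3(BJ)/def2-SVP in the gas phase that comes to -27.1 kcal/mol. The climb to the saddle point is a barrier in electronic energy above the reactant at its lowest located minimum at ωB97M-V/def2-TZVP//B3LYP-D3(BJ)/def2-SVP in the gas phase that comes to 6.7 kcal/mol. The blind forecast of 11.0 kcal/mol for the barrier in electronic energy above the reactant at its lowest located minimum at ωB97M-V/def2-TZVP//B3LYP-D3(BJ)/def2-SVP in the gas phase came out 4.3 kcal/mol too high.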